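`COc1ccc(/[C:1]([CH:8]=[O:7])=[C:6](\C)[CH3:9])cc1`

Let us begin with what sits where on the board. C1 carries a para-methoxyphenyl ring and the aldehyde carbon C8, and O7 is the carbonyl oxygen on C8. C1 is joined by a double bond to C6, which carries two methyl groups, and one of these methyl carbons is C9. We write the step out in full: `COc1ccc(/[C:1]([CH:8]=[O:7])=[C:6](\C)[CH3:9])cc1>>COc1ccc(/[C:1](=[CH:8]/[OH:7])[C:6](C)=[CH2:9])cc1`.

Reading across the arrow, H9 moves from C9 to O7. The H9-C9 bond breaks and the H9-O7 bond forms. C9-C6 rises to a double bond and C1-C8 rises to a double bond, while C6-C1 drops to a single bond and C8-O7 drops to a single bond. As drawn, from left to right, this step is a [1,5] sigmatropic shift of hydrogen from a methyl group, cis to the carbonyl group, to the oxygen of an enone or enal, giving a dienol.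

From the structures alone, what would one expect? The forecaster reasoned that the carbon-hydrogen bond on C9 would be strong and that the hydrogen would have a long way to travel. It thought, mistakenly, that the aryl group on C1 would spread the charge developing on C8 slightly: the ring sits on the middle carbon of the C8-C1-C6 allyl unit, so a charge on C8 cannot spread into it by resonance. As for the far end of the path, the forecaster reasoned that turning the aldehyde into an enol would cost energy, because the carbon-oxygen double bond should be stronger than the carbon-carbon double bond gained. It expected the conjugation of the dienol with the aryl ring to recover part of that loss. The product should still end above the reactant.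

We fix our terms now: here the level is ωB97M-V/def2-TZVP//B3LYP-D3(BJ)/def2-SVP in the gas phase, energies are told in electronic energy and a barrier is measured from the reactant at its lowest located minimum, save where something else is named. For the climb to the saddle point, the calculation gives a barrier of 28.9 kcal/mol above the reactant at its lowest located minimum, in electronic energy at ωB97M-V/def2-TZVP//B3LYP-D3(BJ)/def2-SVP in the gas phase. The blind forecast of 34.0 kcal/mol for the barrier in electronic energy above the reactant at its lowest located minimum at ωB97M-V/def2-TZVP//B3LYP-D3(BJ)/def2-SVP in the gas phase lies 5.1 kcal/mol over the calculated value.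

Now we hold the geometries still and go across the levels. With the saddle point and the minima on both sides kept as optimised at B3LYP-D3(BJ)/def2-SVP, the barrier in electronic energy above the reactant at its lowest located minimum in the gas phase comes to 25.8 kcal/mol at B3LYP-D3(BJ)/def2-SVP, 29.3 kcal/mol at ωB97X-D/6-311+G(d,p), 28.0 kcal/mol at ωB97X-D/def2-SVP, 28.9 kcal/mol at ωB97X-D/def2-TZVP and 28.9 kcal/mol at ωB97M-V/def2-TZVP. We take the shifts one at a time. In electronic energy in the gas phase, the change from B3LYP-D3(BJ)/def2-SVP to ωB97X-D/def2-SVP//B3LYP-D3(BJ)/def2-SVP raises the barrier, counted from the reactant at its lowest located minimum, by 2.2 kcal/mol. Next, in electronic energy in the gas phase, the change from B3LYP-D3(BJ)/def2-SVP to ωB97X-D/def2-TZVP//B3LYP-D3(BJ)/def2-SVP raises the barrier, counted from the reactant at its lowest located minimum, by 3.1 kcal/mol. And for the last of the three, in electronic energy in the gas phase, the change from B3LYP-D3(BJ)/def2-SVP to ωB97X-D/6-311+G(d,p)//B3LYP-D3(BJ)/def2-SVP raises the barrier, counted from the reactant at its lowest located minimum, by 3.5 kcal/mol.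

We turn to the continuum media, toluene to begin with. At B3LYP-D3(BJ)/def2-SVP, in electronic energy, a conductor-like polarizable continuum model of toluene in place of the gas phase moves the barrier, counted from the reactant at its lowest located minimum, by 0.4 kcal/mol: the two values count as about the same. Next to it, at B3LYP-D3(BJ)/def2-SVP, in electronic energy, the SMD (solvation model based on density) continuum model of toluene in place of the gas phase moves the barrier, counted from the reactant at its lowest located minimum, by 0.5 kcal/mol: the two values count as about the same. For acetonitrile, at B3LYP-D3(BJ)/def2-SVP, in electronic energy, a conductor-like polarizable continuum model of acetonitrile in place of the gas phase moves the barrier, counted from the reactant at its lowest located minimum, by 0.8 kcal/mol: the two values count as about the same. Likewise, at B3LYP-D3(BJ)/def2-SVP, in electronic energy, the SMD (solvation model based on density) continuum model of acetonitrile in place of the gas phase moves the barrier, counted from the reactant at its lowest located minimum, by 0.7 kcal/mol: the two values count as about the same.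

That leaves the question of where the step leads. The path ends with a 7.4 kcal/mol reaction energy between the minima at the two ends of the path, in electronic energy at ωB97M-V/def2-TZVP//B3LYP-D3(BJ)/def2-SVP in the gas phase. We also have a 7.4 kcal/mol reaction energy between the reactant and the product, each at its lowest located minimum, in electronic energy at ωB97M-V/def2-TZVP//B3LYP-D3(BJ)/def2-SVP in the gas phase. The step also carries an 8.6 kcal/mol reaction energy between the minima at the two ends of the path, in electronic energy at B3LYP-D3(BJ)/def2-SVP in the gas phase. The blind forecast of 8.0 kcal/mol for the reaction energy in electronic energy between the reactant and the product, each at its lowest located minimum at ωB97M-V/def2-TZVP//B3LYP-D3(BJ)/def2-SVP in the gas phase lies 0.6 kcal/mol over the calculated value and counts as a hit.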